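Note to self, the step as drawn: `c1ccc(O[C:4](=[CH2:9])[N-:8][N+:7]#[C:5]c2ccccc2)cc1>>c1ccc(O[C:4]2=[N:8][N:7]=[C:5](c3ccccc3)[CH2:9]2)cc1`. Groups at the reacting atoms come straight off the drawing: C5 carries a phenyl ring, C4 carries a phenoxy group through its oxygen, and C9 is a methylene end with two hydrogens. The step drawn here, read from left to right, is a 1,5-electrocyclisation of an N-vinyl nitrile imine.

On the left sits `[CH2:9]=[C:4]([N-:8][N+:7]#[C:5]c1ccccc1)Oc1ccccc1`, an open chain that reads C9, C4, N8, N7, C5, with the phenyl ring on the C5 end. C4 is doubly bonded to C9 and singly bonded to N8. N8 carries the formal negative charge. N7 carries the formal positive charge and is triply bonded to C5. The two charges cancel, and the molecule is neutral overall. C5 has two neighbours here: N7 and a carbon of the phenyl ring.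

On the right sits `c1ccc(OC2=NN=C(c3ccccc3)C2)cc1`, a neutral five-membered ring with two adjacent nitrogens and three carbons, and with no formal charge on any atom.

C5-C9 is the new bond, and it joins the two ends of the chain to close the ring. No bond is gone. C4-C9 drops to a single bond. N8-C4 rises to a double bond. C5-N7 is triple on the left and double on the right. In the product, C9 is the ring methylene between C4 and C5, and C5 has three neighbours: N7, C9 and the phenyl carbon.

Only the level of the energy changes: the geometries are those of B3LYP-D3(BJ)/def2-SVP; the energies are electronic, in the gas phase; by reaction energy is meant the difference between the reactant and the product, each at its lowest located minimum. From M06-2X/def2-TZVP to ωB97M-V/def2-TZVP this step's reaction energy goes from -44.3 kcal/mol to -49.5 kcal/mol; that is a shift of -5.2 kcal/mol. Over 133 counted steps of this class, the shift has its median at -5.8 kcal/mol; -6.5 kcal/mol to -5.1 kcal/mol holds eight of ten; among those counted, this step lies inside that span. For a further step of this class, take 5.8 kcal/mol off its reaction energy at M06-2X/def2-TZVP to estimate the one at ωB97M-V/def2-TZVP, give or take 0.7 kcal/mol, as far as that span reaches from the median; such a margin covers the move from one level to the other and says nothing of the error left at the second. Applied to this step, the rule turns -44.3 kcal/mol into -50.1 kcal/mol (less 5.8 kcal/mol); at ωB97M-V/def2-TZVP the calculation gives -49.5 kcal/mol; the difference, 0.6 kcal/mol, is inside the margin.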